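`C=[C:7]1C[CH:4]=[C:9](O)[N:1]1N`

Bonds to keep straight for this step: C7-C4 forms and N1-C7 breaks. Alongside that, N1-C9 rises to a double bond and C9-C4 drops to a single bond. That is the whole bookkeeping.

Now the structures. The reactant is `C=[C:7]1C[CH:4]=[C:9](O)[N:1]1N`, a five-membered ring that holds N1, C7, a methylene carbon, C4 and C9. C7 carries a methylene group outside the ring, C9 carries a hydroxyl group, and N1 carries an amino group. The product is `C=[C:7]1C[CH:4]1/[C:9](O)=[N:1]/N`. Here C7, the methylene carbon and C4 make a three-membered ring, still with the outside methylene group on C7. C9 now hangs off C4 as a side chain, with its hydroxyl group and a double bond to N1, and N1 keeps its amino group. So the five-membered ring opens at the nitrogen and a three-membered carbon ring closes in the same step.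

At the saddle point the reacting atoms N1, C7, C4 and C9 form a ring of four atoms. In effect C7 moves from N1 over to C4, across the C9 bridge.

The saddle point and the minima on both sides were optimised at B3LYP-D3(BJ)/def2-SVP. The other levels are single points on those geometries.

Questions for myself. How high is the barrier for this migration? What does going to another level do to that number? What does the reaction energy come to at each level?

Convention before any energy: barriers are counted from the minimum at the reactant end of the path; unless something else is named they are given in electronic energy, in the gas phase, at B3LYP-D3(BJ)/def2-SVP.

Shift to note ahead of the absolute values: set against B3LYP-D3(BJ)/def2-SVP, M06-2X/def2-TZVP//B3LYP-D3(BJ)/def2-SVP raises the barrier, counted from the minimum at the reactant end of the path, by 1.4 kcal/mol, both in electronic energy in the gas phase.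

For the barriers themselves, on the geometries optimised at B3LYP-D3(BJ)/def2-SVP, the saddle point's and those of the minima on both sides, the barrier in electronic energy above the minimum at the reactant end of the path in the gas phase comes to 76.5 kcal/mol at B3LYP-D3(BJ)/def2-SVP, 75.5 kcal/mol at B3LYP/def2-SVP and 77.9 kcal/mol at M06-2X/def2-TZVP.

Reaction energies get their own paragraph, same order of levels. On the geometry's own level the calculation gives a reaction energy in electronic energy between the minima at the two ends of the path at B3LYP-D3(BJ)/def2-SVP in the gas phase that comes to 24.0 kcal/mol. Next to it stands a reaction energy in electronic energy between the minima at the two ends of the path at B3LYP/def2-SVP//B3LYP-D3(BJ)/def2-SVP in the gas phase that comes to 22.2 kcal/mol. The third entry is a reaction energy in electronic energy between the minima at the two ends of the path at M06-2X/def2-TZVP//B3LYP-D3(BJ)/def2-SVP in the gas phase that comes to 20.4 kcal/mol.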